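`COC(=O)[C:9]1=[C:3](OC(F)(F)F)[C@H:2]2O[C@@H:8]1[CH:7]=[CH:5]2`

On the carbons that react, the drawn structures already carry distinct groups: the ester group on C9, the trifluoromethoxy group on C3, and hydrogen alone on C2, C5, C7 and C8, as the reaction shows: `COC(=O)[C:9]1=[C:3](OC(F)(F)F)[C@H:2]2O[C@@H:8]1[CH:7]=[CH:5]2>>COC(=O)[C:9]#[C:3]OC(F)(F)F.o1[cH:2][cH:5][cH:7][cH:8]1`. As drawn, from left to right, this step is a retro-Diels-Alder loss of an alkyne from a 7-oxanorbornadiene to a furan.

The reactant is bicyclic, built on a six-membered carbon ring of C2, C3, C9, C8, C7 and C5, with one oxygen atom bridging C2 and C8. Its two double bonds are C9-C3, which bears both substituents, and C5-C7, which bears hydrogen only. C9 carries the ester group, a carbonyl carbon with a methoxy group on it, and is bonded to C8. C3 carries the trifluoromethoxy group, attached through its oxygen, and is bonded to C2. C2 and C8 each hold one hydrogen and the bridge oxygen.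

The two bonds that break are C2-C3 and C8-C9. They differ as drawn: C2-C3 ends at the carbon with the trifluoromethoxy group, C8-C9 at the carbon with the ester group, while at their other ends C2 and C8 are alike in bearing a hydrogen and the bridge oxygen. With these two bonds gone, C9 and C3 leave as one molecule, the alkyne: C9-C3 rises to a triple bond, with the ester group still on C9 and the trifluoromethoxy group still on C3. The remaining five ring atoms, the bridge oxygen, C2, C5, C7 and C8, already stand in one ring of the reactant, and they make up the furan. C2-C5 and C7-C8, single bonds in the reactant, each rise to a double bond, and C5-C7 drops to a single bond. The oxygen stays bonded to C2 and C8 on both sides of the arrow, and each of C2, C5, C7 and C8 keeps its one hydrogen. The furan ring bears hydrogen alone, so both substituents of the reactant leave with the alkyne. One molecule goes in and two come out.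

At B3LYP-D3(BJ)/def2-SVP in the gas phase: electronic energies, counted from the minimum at the reactant end of the path; a bond's progress is the share made of its change in Wiberg bond order between the path's two ends. 39.1 kcal/mol up to the saddle point, +19.6 kcal/mol from end to end of the path. At the saddle point C2-C3 measures 1.89 Å (bond order 0.50) and C8-C9 measures 2.64 Å (bond order 0.19). On the mean the two breaking bonds have come 64% of their way at the saddle point; the 90 steps of its class computed alike show a median of 60%, eight of ten between 59% and 62%: this step lies over the upper end of that span. Cut in two at their median reaction energy, +11.2 kcal/mol, these steps stand so: the less uphill half has its saddle points at a median of 60%, the other half at 61%: within a point of each other: in this class the two halves do not part; this step is of the more uphill half. Three classes computed alike, in the order of their median reaction energies, each with that median and with the median of how far the bonds have come at its saddle points: a 1,3-dipolar cycloaddition of a nitrone to an alkyne, 223 steps: -43.3 kcal/mol, 31%; a transfer of two hydrogens from an amine borane to an imine, 36 steps: -19.1 kcal/mol, 38%; this step's class, 90 steps: +11.2 kcal/mol, 60%. On a next step of this step's class allow for 2 points to either side of the class's median: eight of ten or more of its steps lie within that.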